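At the saddle point of `N[CH-:2][NH+:7]=[CH2:3].C[CH3:8]>>C[CH2:8][CH:2](N)[NH:7][CH3:3]`, the bonds change in a ring of five reacting atoms: C2, N7, C3, H8 and C8. The class of this step gathers steps that start from two molecules, drawn from a public data set and recomputed at one level, in each of which, as here, a carbon-carbon bond forms, a carbon-hydrogen bond forms, a carbon-hydrogen bond breaks and a carbon-nitrogen double bond becomes a single bond. The sorting looks at the changing bonds and at which of them share an atom, at nothing beyond in the molecules; the members hold up to 10 non-hydrogen atoms.

What are the two molecules? The first is an open chain, neutral overall. C3 is a methylene end, double-bonded to N7. N7 bears one hydrogen and the formal positive charge, and a single bond joins it to C2. C2 bears one hydrogen, an amino group and the formal negative charge. The second molecule is ethane: C8 bears a methyl group and three hydrogens, one of them H8.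

Which bonds change? C2-C8 forms, joining the ethane carbon to the carbon that bears the amino group. C8-H8 breaks, and C3-H8 forms, placing H8 on the methylene end. C3-N7 drops to a single bond.

What is new in the product? C2 now bears an ethyl group, whose methylene carbon is C8. C3 is now a methyl group on N7, and N7 is a neutral amine nitrogen. The product carries no formal charge.

In this class two molecules meet at the saddle point; level, geometries and harmonic frequencies: B3LYP-D3(BJ)/def2-SVP, gas phase; both barriers count from the separated molecules. The energy that vibrations keep at absolute zero, the zero-point energy, differs between starting point and saddle point: that difference is added to the electronic barrier. A correction of -1.3 kcal/mol leads from this step's barrier of 28.2 kcal/mol in electronic energy to 26.9 kcal/mol with zero-point energy. Over 64 counted steps of the class: a median correction of -0.9 kcal/mol, -1.6 kcal/mol to -0.2 kcal/mol for four in five; this step's correction lies inside that range. With 0.9 kcal/mol taken off, the electronic barrier met the barrier with zero-point energy within 0.7 kcal/mol in at least four of five counted steps; the same serves for a further step of the class. Tried on this step: 28.2 kcal/mol with 0.9 kcal/mol taken off comes to 27.3 kcal/mol; the calculation gives 26.9 kcal/mol: 0.4 kcal/mol off, inside the margin.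

How often such an estimate holds was counted on some computed cases of the class; for further cases it may hold less often.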